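The forecaster in this case had the structures, the bonds that change, the level of theory and the medium, and it had no number of the calculation. The reaction as drawn is `C/[C:9](c1cccc(F)c1)=[S+:1]\[O-:2].FC(F)(F)[C:3]#[CH:7]>>C[C@:9]1(c2cccc(F)c2)[S:1][O:2][CH:7]=[C:3]1C(F)(F)F`. The step drawn here, read from left to right, is a 1,3-dipolar cycloaddition of a sulfine (a thiocarbonyl oxide) to an alkyne. Partner A is `C/[C:9](=[S+:1]\[O-:2])c1cccc(F)c1`, which bears S1, O2 and C9, and partner B is `[CH:7]#[C:3]C(F)(F)F`, which bears C3 and C7.

In partner A, C9 carries a methyl group and a fluorinated aryl ring and is joined to S1, which bears O2. In partner B, C3 carries the trifluoromethyl group and C7 is the terminal carbon of the triple bond. Two bonds form, C9-C3 and O2-C7, and a five-membered ring closes through C9, S1, O2, C7 and C3. C9-S1 drops to a single bond, and the product has a double bond between C3 and C7.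

The forecaster reasoned that the trifluoromethyl group would pull electron density from the alkyne and make C7 the electrophilic end of the triple bond. It judged O2 to be the most electron-rich end of the dipole, and it expected O2-C7 to be the contact further along at the transition state. The forecaster argued that C9 would become quaternary and that C3 would carry the trifluoromethyl group. It reasoned that conjugation with the aryl ring would partly deactivate C9, and it expected C9-C3 to stay noticeably long and less developed. The forecaster pictured one bond fairly advanced and the other still long, and it concluded that the transition state would sit in the middle of the path.

For the barrier, the forecaster argued that bending the linear triple bond would cost energy and that part of the aryl conjugation of the sulfine would have to be given up. It reasoned that good orbital matching would work against this cost, and that the gas phase would spare the dipole any solvation penalty. The forecaster concluded that the barrier would come from the balance of these factors.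

The calculation takes up these questions one at a time. The path has a single stage, and the saddle point on it has a single imaginary frequency of 416i cm-1. Of the stretching of the two forming bonds in the imaginary mode, C9-C3 makes up 39%, and of the stretching of the two forming bonds in the imaginary mode, O2-C7 makes up 61%.

The optimised structure has C9-C3 at 2.40 Å at the transition state; the forecast of 2.40 Å for C9-C3 came out exactly right, which counts as a hit. For the other forming bond, the same structure has O2-C7 at 1.99 Å; the forecast of 2.10 Å for O2-C7 came out 0.11 Å too long, which counts as a hit. The two new bonds reach C9-C3 at 1.53 Å at the product end of the path and O2-C7 at 1.34 Å.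

How far have the bonds come? The bond orders are of Wiberg's kind, in the IAO basis and the charges are IAO charges, at B3LYP-D3(BJ)/def2-SVP. The forming bonds stand at a C9-C3 bond order of 0.25 at the transition state and an O2-C7 bond order of 0.37. The remaining bonds of the ring show a C9-S1 bond order of 1.30, a C3-C7 bond order of 2.45 and an S1-O2 bond order of 1.12. C9-C3 has covered 25% of the way to its product bond order, and O2-C7 has covered 32% of the way to its product bond order. The two forming bonds have made 28% of their change in bond order on average, and the calculation assigns a synchronicity of 0.88 at the transition state. The blind forecast that the transition state would be central does not hold: this is an early transition state.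

Atom by atom, the charges can be read in pairs. O2 carries a charge of -0.80 e on O2 at the reactant end of the path, set beside a charge of -0.66 e on O2 at the transition state. C7 carries a charge of -0.12 e on C7 at the reactant end of the path, set beside a charge of -0.06 e on C7 at the transition state. C9 carries a charge of -0.18 e on C9 at the reactant end of the path, set beside a charge of -0.09 e on C9 at the transition state. C3 carries a charge of -0.11 e on C3 at the reactant end of the path, set beside a charge of -0.19 e on C3 at the transition state.

The frontier orbitals of the separate partners include the HOMO of partner A at -6.3 eV at B3LYP-D3(BJ)/def2-SVP and the LUMO of partner B at -0.3 eV at B3LYP-D3(BJ)/def2-SVP. The set is completed by the HOMO of partner B at -8.9 eV at B3LYP-D3(BJ)/def2-SVP and the LUMO of partner A at -2.6 eV at B3LYP-D3(BJ)/def2-SVP. The gap from the HOMO of partner B to the LUMO of partner A at B3LYP-D3(BJ)/def2-SVP, 6.3 eV, is larger than the gap from the HOMO of partner A to the LUMO of partner B at B3LYP-D3(BJ)/def2-SVP, 6.0 eV.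

That leaves the energies. Barriers are counted from the separated molecules; unless something else is named they are given in electronic energy, in the gas phase, at ωB97M-V/def2-TZVP//B3LYP-D3(BJ)/def2-SVP. Across the whole step the calculation arrives at a reaction energy in electronic energy between the separate, relaxed molecules of the two sides at ωB97M-V/def2-TZVP//B3LYP-D3(BJ)/def2-SVP in the gas phase that comes to -54.3 kcal/mol. The climb itself comes to a 17.5 kcal/mol barrier in electronic energy above the separated molecules at ωB97M-V/def2-TZVP//B3LYP-D3(BJ)/def2-SVP in the gas phase; the blind forecast of 19.0 kcal/mol for the barrier in electronic energy above the separated molecules at ωB97M-V/def2-TZVP//B3LYP-D3(BJ)/def2-SVP in the gas phase came out 1.5 kcal/mol too high, which counts as a hit.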